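The bonds to be made in `CC(=O)[C:3]#[N+:1][S-:8].[CH2:7]=[O:9]>>CC(=O)[C:3]1=[N:1][S:8][O:9][CH2:7]1` are C3-C7 and S8-O9, and the bonds that give up drawn bond order are C3-N1 and C7-O9. The step drawn here, read from left to right, is a 1,3-dipolar cycloaddition of a nitrile sulfide to a carbonyl group. This way round is one of two ways in which these two partners could add; calculation alone does not settle which way such partners take in an experiment. The left side holds two molecules. One is a nitrile sulfide with an acetyl group on C3; C3 is triply bonded to N1, and as drawn N1 carries a positive formal charge and the terminal S8 a negative one. The other is formaldehyde, whose carbon C7 bears two hydrogens and is doubly bonded to O9. The right side holds one neutral molecule, a five-membered ring of C3, N1, S8, O9 and C7. The new bond C3-C7 joins the nitrile carbon to the formaldehyde carbon, and the new bond S8-O9 joins the sulfur end to the carbonyl oxygen. C3-N1 is drawn as a double bond in the product, and C7-O9 drops to a single bond. No pair of bonded atoms comes apart. C7 is a ring methylene group on the right side, and both formal charges are absent there. Everything here is at B3LYP-D3(BJ)/def2-SVP in the gas phase, the geometries and harmonic frequencies too; throughout this class two molecules become one; a reaction energy here is the product side's energy less the reactant side's, taken between the separate, relaxed molecules of the two sides; each species counts as an ideal gas at 1 atm, 298.15 K. This step has an electronic reaction energy of -25.1 kcal/mol; in free energy it stands at -8.7 kcal/mol: a correction of +16.4 kcal/mol. Two molecules end as one, so free motion has turned into vibration: the entropy term alone comes to +13.6 kcal/mol; the remaining +2.8 kcal/mol of the correction comes from zero-point energy and thermal enthalpy. Over 22,021 computed steps of every class in which two molecules become one (up to 28 non-hydrogen atoms), +18.1 kcal/mol is the median correction, and from +16.1 kcal/mol to +19.7 kcal/mol lie four in five; without a class to go by, the estimate is the electronic reaction energy plus 18.1 kcal/mol, give or take 2.0 kcal/mol. That count is mostly of cycloadditions, though, and a whole class of any kind can lie outside its margin, often at about 15 kcal/mol. In this one class 63 steps are counted: median correction +17.1 kcal/mol, four fifths of them between +15.7 kcal/mol and +18.1 kcal/mol; this step lies inside that range. To estimate the reaction energy in free energy of a further step of this class, add 17.1 kcal/mol to its electronic reaction energy and allow 1.4 kcal/mol (how far that range reaches from its median); neither margin says how accurate a reaction energy is at this level: each measures the spread of the correction. The coarser rule, worked on this step, gives -7.0 kcal/mol where the calculation has -8.7 kcal/mol: 1.7 kcal/mol apart, inside the coarser rule's margin of 2.0 kcal/mol. By the class's rule the estimate is -25.1 kcal/mol plus 17.1 kcal/mol, or -8.0 kcal/mol: a gap of 0.7 kcal/mol to the computed -8.7 kcal/mol, inside that rule's margin of 1.4 kcal/mol; on this step the class's rule is the closer of the two. With the geometries unchanged, a better level, ωB97M-V/def2-TZVP, gives this step an electronic reaction energy of -37.3 kcal/mol.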